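On seeing `N#Cc1ccc([C:8]2=[CH:5][CH2:3][S:7][CH:2]=[CH:9]2)cc1>>N#Cc1ccc(/[C:8]([CH:5]=[CH2:3])=[CH:9]/[CH:2]=[S:7])cc1`, the forecaster reasoned that the step would trade a carbon-sulfur single bond and a ring for a weak carbon-sulfur double bond. As drawn, from left to right, this step is a six-electron ring opening of a 2H-thiopyran, in which the bond from sulfur to the saturated ring carbon breaks, to an open-chain thiocarbonyl compound with a cis middle double bond. The reactant as drawn holds a six-membered ring of five carbons and one sulfur, and an aryl ring with a cyano group hangs on that ring. S7 is bonded to the saturated methylene carbon C3 and to C2, and the aryl ring stands on C8. One bond breaks, S7-C3. In the drawing, S7-C2, C3-C5 and C8-C9 each rise to a double bond, while C5-C8 and C9-C2 each drop to a single bond.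

The forecaster judged thioaldehydes to be poor partners in such an equilibrium. The conjugation gained in the open chain should fall short of compensating, even with help from the aryl ring on C8 and its cyano group. The forecaster concluded that the step would be endothermic. Such a step should have a late transition state with the breaking bond extended and the new double bonds largely developed. The forecaster assumed that large, soft sulfur would let its bonds break over a long distance. S7-C3 at the transition state should therefore stand clearly beyond its normal single-bond length. The forecaster expected a barrier above that of the analogous opening of the oxygen ring, because the product would lie higher in energy and the transition state would gain less stabilisation with sulfur.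

Now the calculation. The level is B3LYP-D3(BJ)/def2-SVP in the gas phase, the energies are given in electronic energy and a barrier is counted from the reactant at its lowest located minimum, unless something else is named. The climb from the ring comes out as a 31.4 kcal/mol barrier in electronic energy above the reactant at its lowest located minimum at ωB97X-D/def2-SVP//B3LYP-D3(BJ)/def2-SVP in the gas phase. Next stands a 30.9 kcal/mol barrier in electronic energy above the reactant at its lowest located minimum at M06-2X/6-311+G(d,p)//B3LYP-D3(BJ)/def2-SVP in the gas phase. A third value is a 25.0 kcal/mol barrier in electronic energy above the reactant at its lowest located minimum at B3LYP/6-31G(d)//B3LYP-D3(BJ)/def2-SVP in the gas phase. The functional behind the geometries yields a 25.2 kcal/mol barrier in electronic energy above the reactant at its lowest located minimum at B3LYP-D3(BJ)/def2-SVP in the gas phase. The blind forecast of 32.0 kcal/mol for the barrier in electronic energy above the reactant at its lowest located minimum at B3LYP-D3(BJ)/def2-SVP in the gas phase proved 6.8 kcal/mol too high. Two continuum media give a further look at this climb. At B3LYP-D3(BJ)/def2-SVP, in electronic energy, the SMD (solvation model based on density) continuum model of toluene in place of the gas phase moves the barrier, counted from the reactant at its lowest located minimum, by 0.1 kcal/mol: the two values count as about the same. At B3LYP-D3(BJ)/def2-SVP, in electronic energy, the SMD (solvation model based on density) continuum model of acetonitrile in place of the gas phase moves the barrier, counted from the reactant at its lowest located minimum, by 0.3 kcal/mol: the two values count as about the same. For the open-chain product the calculation has a 15.3 kcal/mol reaction energy in electronic energy between the reactant and the product, each at its lowest located minimum at B3LYP-D3(BJ)/def2-SVP in the gas phase.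

The optimised saddle point has a single imaginary frequency of 208i cm-1. The geometry along the breaking bond runs from S7-C3 at 1.83 Å at the reactant end of the path to S7-C3 at 2.65 Å at the transition state. Concerning that distance, the forecast of 2.45 Å for S7-C3 proved 0.20 Å too short. Charges are IAO charges and bond orders are Wiberg bond orders in the IAO basis. The reactant end has S7 with a charge of 0.19 e at the reactant end of the path and C3 with a charge of -0.32 e. The two atoms then carry S7 with a charge of -0.02 e at the transition state and C3 with a charge of -0.21 e. The same structure has a bond order of 0.28 for S7-C3, and S7-C3 stands at 79% of its change in bond order. Among the bonds drawn double in the open chain, the transition state has a bond order of 1.61 for S7-C2, a bond order of 1.62 for C3-C5 and a bond order of 1.43 for C8-C9. Those drawn single in the open chain stand at a bond order of 1.25 for C5-C8 and a bond order of 1.33 for C9-C2. Along the path the bonds change in one stage. The blind forecast that the transition state would be late holds: the saddle point is late.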